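What could be known before any calculation? The forecaster saw the structures, the bonds that change, the level and the medium. It saw no number of the calculation.

The step as drawn is `CN(C)C(=O)[N-:2]/[N+:5](C)=[N:6]/C.[CH:3]#[CH:9]>>CN(C)C(=O)[N:2]1[N:5](C)[N:6](C)[CH:3]=[CH:9]1`. The step drawn here, read from left to right, is a 1,3-dipolar cycloaddition of an azimine to an alkyne. Here partner A is `C/[N:6]=[N+:5](\C)[N-:2]C(=O)N(C)C`, which bears N2, N5 and N6, and partner B is `[CH:3]#[CH:9]`, which bears C3 and C9.

What do the structures show? Three nitrogens stand in a row in partner A. N2 carries the formal negative charge and a dimethylcarbamoyl group, N5 carries the formal positive charge and a methyl group, and N6 carries a methyl group. C3 and C9 each bear one hydrogen. The new bonds N6-C3 and N2-C9 form, and the product holds a ring of five atoms: N2, N5, N6, C3 and C9.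

How should the two new bonds compare? The forecaster reasoned that the carbonyl would spread the negative charge of N2 and make that end less nucleophilic. N6 was expected to stay a fairly ordinary imine nitrogen. The forecaster reasoned that acetylene would bring no asymmetry of its own and that any difference would have to come from partner A. It expected N6-C3 to stand shorter than N2-C9 at the transition state.

What should the barrier depend on? The forecaster judged that the weak nitrogen-nitrogen framework would gain much from closing a ring. It also expected acetylene to be a poor partner that must distort. The forecaster concluded that these effects would balance in the barrier counted from the complex.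

Where should the transition state lie along the path? The forecaster judged that the bond shortening already present there would make the transition state central.

What does the calculation locate? The saddle point has a single imaginary frequency of 408i cm-1, and the path has a single stage.

How long are the new bonds? Along the optimised path stand N6-C3 measuring 1.40 Å at the product end of the path and N6-C3 measuring 2.07 Å at the transition state. The forecast of 2.15 Å for N6-C3 was 0.08 Å too long, which counts as a hit.

The second new bond comes with N2-C9 measuring 1.42 Å at the product end of the path and N2-C9 measuring 2.16 Å at the transition state. The forecast of 2.35 Å for N2-C9 was 0.19 Å too long.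

How high is the climb? What follows is electronic energy at ωB97M-V/def2-TZVP on geometries from B3LYP-D3(BJ)/def2-SVP in the gas phase wherever nothing else is named, with each barrier counted from the complex of the two partners. The whole step comes with a reaction energy in electronic energy between the minima at the two ends of the path at ωB97M-V/def2-TZVP//B3LYP-D3(BJ)/def2-SVP in the gas phase that comes to -46.5 kcal/mol.

Which pair of frontier orbitals stands closest? The gap from the HOMO of partner B to the LUMO of partner A at B3LYP-D3(BJ)/def2-SVP, 6.3 eV, is smaller than the gap from the HOMO of partner A to the LUMO of partner B at B3LYP-D3(BJ)/def2-SVP, 7.0 eV.

What does it cost the partners to reach the saddle point? The electronic distortion energy of partner A at B3LYP-D3(BJ)/def2-SVP in the gas phase, 9.8 kcal/mol, and that of partner B, 9.7 kcal/mol, are about the same. Set against this cost stands an electronic interaction energy of -9.8 kcal/mol between the two distorted partners at the transition state at B3LYP-D3(BJ)/def2-SVP in the gas phase.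

And the barrier itself? The barrier in electronic energy above the complex of the two partners in the gas phase, always with the saddle point and the minima on both sides as optimised at B3LYP-D3(BJ)/def2-SVP, comes to 14.8 kcal/mol at B3LYP-D3(BJ)/def2-SVP, 17.0 kcal/mol at B3LYP/6-31G(d), 14.0 kcal/mol at B3LYP-D3(BJ)/6-31G(d), 19.1 kcal/mol at M06-2X/def2-TZVP and 19.3 kcal/mol at ωB97M-V/def2-TZVP. The blind forecast of 14.0 kcal/mol for the barrier in electronic energy above the complex of the two partners at ωB97M-V/def2-TZVP//B3LYP-D3(BJ)/def2-SVP in the gas phase was 5.3 kcal/mol too low.

Where, then, does the saddle point stand on the path? By bond order is meant the Wiberg bond order in the IAO basis, at B3LYP-D3(BJ)/def2-SVP. The saddle point carries a bond order of 0.38 for N6-C3 at the transition state and a bond order of 0.32 for N2-C9. The two forming bonds have made 33% of their change in bond order on average. The blind forecast that the transition state would be central does not hold: the transition state is early.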